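`C/[N+:6]([CH2-:7])=[CH:3]\C#N.CCO[C:1]#[CH:2]`

Student: In this ring closure, how do I follow what happens to the two new carbon-carbon bonds between the starting pair and the product?

Tutor: Start with the bonds themselves. C3-C2 forms and C7-C1 forms; these are the new bonds, and no bond is broken outright. Now look at who carries these atoms. One partner is `C/[N+:6]([CH2-:7])=[CH:3]\C#N`. Its nitrogen N6 bears a formal positive charge and a methyl group, and it is flanked by two carbons: C7, a methylene end with a formal negative charge, and C3, which holds the cyano group. The other partner is `CCO[C:1]#[CH:2]`, an alkyne in which C1 carries the ethoxy group and C2 carries only a hydrogen. Join C3 to C2 and C7 to C1, and a ring closes through N6. The product is `CCO[C:1]1=[CH:2][C@H:3](C#N)[N:6](C)[CH2:7]1`, a five-membered ring. In the drawing, C2-C1 drops to a double bond, N6-C3 drops to a single bond, the formal charges on nitrogen and carbon are gone, and the cyano-bearing carbon has become a stereocentre.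

That leaves the things the drawing cannot tell you. How high is the climb? Where on the path does the transition state lie? How long are the two forming bonds near the top, and how long are they near the product end?

Two conventions are needed to read what comes next. For the energies, what follows is electronic energy at B3LYP-D3(BJ)/def2-SVP in the gas phase wherever nothing else is named, with each barrier counted from the complex of the two partners. For the bonding, the bond orders are of Wiberg's kind, in the IAO basis and the charges are IAO charges.

Now walk along the path from the reactant side, and keep your eye on the two gaps between the partners, the one at the cyano-bearing carbon and the one at the methylene end. In the calculation, 25% into the stretch of the path in which the bonds change, the electronic energy at B3LYP-D3(BJ)/def2-SVP in the gas phase stands at 5.9 kcal/mol above the complex of the two partners; C3-C2 is 2.64 Å long (bond order 0.15), C7-C1 is 2.37 Å long (0.19).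

Where is the top of the climb from here? On the computed path, the transition state comes at 28% of the stretch of the path in which the bonds change. As a verdict on that position, judged by how far the bond changes have come, the transition state is early. The height of this saddle point comes out as a barrier of 6.0 kcal/mol in electronic energy above the complex of the two partners at B3LYP-D3(BJ)/def2-SVP in the gas phase. On the same geometries, a second treatment of the energy yields a barrier of 6.7 kcal/mol in electronic energy above the complex of the two partners at ωB97M-V/def2-TZVP//B3LYP-D3(BJ)/def2-SVP in the gas phase.

You may also ask whether anything interrupts the way to the product, such as an intermediate with only one of the gaps closed. On this point, the path runs in one stage.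

Finally, go to the product end and look again at the same two distances, now as bonds of the ring, and at the energy beside them. There, 96% into the stretch of the path in which the bonds change, the electronic energy at B3LYP-D3(BJ)/def2-SVP in the gas phase stands at 53.2 kcal/mol below the complex of the two partners; C3-C2 is 1.72 Å long (bond order 0.90), C7-C1 is 1.53 Å long (0.96).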